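`COC(=O)[C:5]1=[C:8](c2cccc(C#N)c2)[C@@H:4]2O[C@H:6]1[CH:7]=[CH:3]2`

The ester group sits on C5 and an aryl ring carrying a cyano group sits on C8, and a double bond joins these two carbons. C8 is bonded to the bridgehead C4 and C5 to the bridgehead C6. One oxygen atom bridges C4 and C6, and C3 and C7 are joined by the second double bond of the bicycle. The reaction as drawn is `COC(=O)[C:5]1=[C:8](c2cccc(C#N)c2)[C@@H:4]2O[C@H:6]1[CH:7]=[CH:3]2>>COC(=O)[C:5]#[C:8]c1cccc(C#N)c1.o1[cH:4][cH:3][cH:7][cH:6]1`. The step drawn here, read from left to right, is a retro-Diels-Alder loss of an alkyne from a 7-oxanorbornadiene to a furan. Two bonds break, C4-C8 and C6-C5. In the drawn products a triple bond joins C5 and C8, and C3, C4, C6, C7 and the oxygen atom make up the furan ring.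

The forecaster reasoned that both bonds would break through one cyclic transition state, so that the path should run in one stage. The forecaster argued that this loss of the alkyne should need only mild heating, and that the ester and the cyanophenyl group would stabilise the developing alkyne. The forecaster inferred the height of the barrier from these two points. The forecaster reasoned that the ester on C5 and the aryl ring on C8 would polarise the pi system. In the cycloaddition run the other way, furan would attach first at C8, with negative charge gathering on C5. By reversal, C6-C5 should loosen ahead of C4-C8. The forecaster pictured stretched bonds with a furan not yet planar and an alkyne not yet linear, and it concluded that the transition state would be central.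

Energies are given in electronic energy at B3LYP-D3(BJ)/def2-SVP in the gas phase, unless something else is named, and a barrier is counted from the minimum at the reactant end of the path. In what follows, by bond order is meant the Wiberg bond order in the IAO basis. The bonds to watch along the path are C4-C8 and C6-C5. At 2% of the stretch of the path in which the bonds change the electronic energy at B3LYP-D3(BJ)/def2-SVP in the gas phase is 9.3 kcal/mol above the minimum at the reactant end of the path, with C4-C8 at 1.75 Å (bond order 0.86), C6-C5 at 1.60 Å (0.91).

How high does the path reach? The transition state has a barrier in electronic energy above the minimum at the reactant end of the path at B3LYP-D3(BJ)/def2-SVP in the gas phase that comes to 35.3 kcal/mol. Beside it stands a barrier in electronic energy above the minimum at the reactant end of the path at ωB97M-V/def2-TZVP//B3LYP-D3(BJ)/def2-SVP in the gas phase that comes to 41.3 kcal/mol. The blind forecast of 29.0 kcal/mol for the barrier in electronic energy above the minimum at the reactant end of the path at B3LYP-D3(BJ)/def2-SVP in the gas phase came out 6.3 kcal/mol too low.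

Where does the transition state lie? The transition state lies at 45% of the stretch of the path in which the bonds change. The blind forecast that the transition state would be central does not hold: judged by how far the bond changes have come, the transition state is late. As to the profile, the forecast that the path would run in one stage holds: the path has a single stage. The forecast that C6-C5 would change before C4-C8 along the path is one that the numbers lean against: they put C4-C8 ahead, though not by enough on every measure for a firm call.

Back at C4-C8 and C6-C5, at 50% of the stretch of the path in which the bonds change the electronic energy at B3LYP-D3(BJ)/def2-SVP in the gas phase is 35.0 kcal/mol above the minimum at the reactant end of the path, with C4-C8 at 2.38 Å (bond order 0.25), C6-C5 at 2.17 Å (0.31). The point at 50% of that stretch is not the path's end: its energy stands 23.8 kcal/mol above the minimum at the product end of the path. The calculation gives a reaction energy in electronic energy between the minima at the two ends of the path at B3LYP-D3(BJ)/def2-SVP in the gas phase that comes to 11.2 kcal/mol.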